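`CC[C:5]1=[C:3](F)[C:9](=[O:6])[C:10](=[O:1])[O:7]1>>CC[C:5]([C:3](F)=[C:9]=[O:6])=[O:7].[C-:10]#[O+:1]`

`Fc1ccc([C:5]2=[C:3](F)[C:9](=[O:6])[C:10](=[O:1])[O:7]2)cc1>>[O+:1]#[C-:10].Fc1ccc([C:5](=[O:7])[C:3](F)=[C:9]=[O:6])cc1`

Read from left to right, both reactions drawn here are of one class: each is a loss of carbon monoxide from a furan-2,3-dione to an alpha-oxoketene.

The same five-membered ring, with one ring oxygen and two adjacent carbonyl groups, reacts in the ethyl member and in the 4-fluorophenyl member. Its atoms run from O7 to C5, on to C3, C9 and C10, and back to O7. C5 and C3 share the double bond of the ring, C3 carries a fluorine, C9 bears the carbonyl oxygen O6, and C10 bears the carbonyl oxygen O1.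

Two bonds break in each reaction, O7-C10 and C10-C9, and no new bond forms between atoms that were apart. C10 is lost from the ring with O1 attached to it. In the same step O7-C5 rises to a double bond, C3-C5 drops to a single bond, C9-C3 rises to a double bond, and C10-O1 rises to a triple bond.

The one group that is changed stands on C5: an ethyl group in the ethyl member, and in the 4-fluorophenyl member a phenyl ring with a fluorine opposite its point of attachment. C5 keeps its three neighbours, and it is directly bound to O7, an atom that loses a bond.

The products of each member are carbon monoxide and an open chain. In that chain C5 is a ketone carbon bound to O7 and C3, while C3 keeps its fluorine and is doubly bound to C9, which is doubly bound to O6.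

Every barrier below is an electronic energy at B3LYP-D3(BJ)/def2-SVP; the zero of both barriers is the reactant at its lowest located minimum; the energies in both media rest on the geometries optimised in the gas phase; gaps of 1.0 kcal/mol or less are left uncalled.

The ethyl member's barrier stands at 31.8 kcal/mol and the 4-fluorophenyl member's at 35.9 kcal/mol in the gas phase: the two lie 4.1 kcal/mol apart, and the ethyl member has the lower barrier.

In a conductor-like polarizable continuum model of toluene the calculation gives 33.7 kcal/mol for the ethyl member and 37.7 kcal/mol for the 4-fluorophenyl member: the ethyl member has the lower one, by 4.0 kcal/mol.

From the gas phase to the conductor-like model of toluene the ethyl member's barrier moves by +1.9 kcal/mol and the 4-fluorophenyl member's by +1.8 kcal/mol; the gap between the two, counted as the 4-fluorophenyl member's barrier less the ethyl member's, changes from +4.1 kcal/mol to +4.0 kcal/mol, by 0.1 kcal/mol.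

Taking the counted pairs of the class together, 345 pairs of 238 reactions, the same change of medium moves a barrier by 1.6 kcal/mol in the median and a pair's gap by 0.2 kcal/mol, sizes without sign; eight of ten gaps move by 0.5 kcal/mol or less; counted over the 196 pairs whose gap is called in the gas phase: the same order in the conductor-like model of toluene in 185, the other order in none, too close to call in 11; this pair is one of those counted.

With a further pair of the class in view, carry the gap over from the gas phase to the conductor-like model of toluene unchanged and allow 0.5 kcal/mol, which covers eight cases of ten; against a gap's 0.2 kcal/mol, a barrier's own median move is 1.6 kcal/mol: twice as much or more; these numbers are on the change of medium alone, not on how true the continuum model is.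

Here the gap moves by 0.1 kcal/mol and so lies within the 0.5 kcal/mol that eight of ten keep; the order of the two holds, with the ethyl member the lower in the gas phase as in the conductor-like model of toluene.

How often such an estimate holds was counted on some computed cases of the class; for further cases it may hold less often.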